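Look at what is drawn before you think about any energy. Here is the ring of the trifluoromethyl member, `O=c1o[cH:8][c:6](C(F)(F)F)[cH:5][cH:2]1`, and here is its partner, `CS[C:7]#[CH:4]`. Which groups sit on or next to the reacting atoms? The trifluoromethyl group stands on C6. That atom forms no new bond of its own, but it is the neighbour of C8, which does. C8 also carries the ring oxygen. On the partner, the methylthio group stands on C7, the carbon that bonds to C8, while C4 carries a hydrogen. The reaction as a whole looks like this: `O=c1o[cH:8][c:6](C(F)(F)F)[cH:5][cH:2]1.CS[C:7]#[CH:4]>>CS[C:7]1=[CH:4][C@H:2]2C(=O)O[C@@H:8]1[C:6](C(F)(F)F)=[CH:5]2`. Two bonds form, C2-C4 and C8-C7. The chloro member is `O=c1[cH:2][cH:5][c:6](Cl)[cH:8]o1`, the same ring with chlorine on C6, and its partner is the same alkyne.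

What would you guess from these drawings alone? The forecaster reasoned that the methylthio group would make the alkyne electron-rich. It reasoned that the barrier should then shrink as the empty orbital of the ring came down. The trifluoromethyl group was expected to withdraw strongly by induction with no donation back. Chlorine was thought to withdraw as well and to hand lone-pair density back to the ring. The forecaster concluded that the trifluoromethyl member should have the lower barrier. It expected a clear gap between the two.

How high are the two barriers? The level is ωB97M-V/def2-TZVP//B3LYP-D3(BJ)/def2-SVP in the gas phase and the energies are given in electronic energy, unless something else is named; a barrier is counted from the separated molecules. The blind forecast that the trifluoromethyl member would have the lower barrier does not hold: the barrier in electronic energy above the separated molecules at ωB97M-V/def2-TZVP//B3LYP-D3(BJ)/def2-SVP in the gas phase for the chloro member, 19.2 kcal/mol, is lower than that for the trifluoromethyl member, 20.3 kcal/mol. As for the size of the gap, the blind forecast of 2.5 kcal/mol for the gap by which the trifluoromethyl member would lie below the other, both barriers taken in electronic energy above the separated molecules at ωB97M-V/def2-TZVP//B3LYP-D3(BJ)/def2-SVP in the gas phase, came out 3.6 kcal/mol too large. Keep this difference in mind as you go on: the barrier in electronic energy above the separated molecules at ωB97M-V/def2-TZVP//B3LYP-D3(BJ)/def2-SVP in the gas phase of the chloro member lies 1.1 kcal/mol below that of the trifluoromethyl member.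

Now open the transition state of each member. The charges are IAO charges and the bond orders are of Wiberg's kind, in the IAO basis, at B3LYP-D3(BJ)/def2-SVP. The varied group stands beside C8. The bond to ask about is C8-C7, and then C2-C4. What do you find in the trifluoromethyl member? C2-C4 at the transition state of the trifluoromethyl member, 2.22 Å, and C8-C7, 2.24 Å, are about the same, and C2-C4 and C8-C7 are about equally far along at the transition state of the trifluoromethyl member. And with chlorine on C6? C2-C4 at the transition state of the chloro member, 2.24 Å, and C8-C7, 2.26 Å, are about the same, and C2-C4 and C8-C7 are about equally far along at the transition state of the chloro member. Set one member beside the other: the two members are about the same in the C2-C4 distance, the C8-C7 distance, the charge on C2, the charge on C4 and the charge on C7, all at the transition state. For the atom beside the group, the calculation shows C8 with a charge of 0.11 e at the transition state of the trifluoromethyl member and C8 with a charge of 0.09 e at the transition state of the chloro member. How far along the path do these saddle points lie? The transition state is early in both members.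

Where does the step end? The reaction energy in electronic energy between the separate, relaxed molecules of the two sides at ωB97M-V/def2-TZVP//B3LYP-D3(BJ)/def2-SVP in the gas phase for the chloro member, -44.1 kcal/mol, is lower than that for the trifluoromethyl member, -42.6 kcal/mol. And the barriers at the level of the geometries? The barrier in electronic energy above the separated molecules at B3LYP-D3(BJ)/def2-SVP in the gas phase for the trifluoromethyl member, 15.8 kcal/mol, and that for the chloro member, 15.0 kcal/mol, are about the same.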